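`Br[C:1]#[N+:8][O-:3].C/[CH:9]=[CH:2]/c1ccccc1Cl`

Five atoms make up the ring in which the bonds change: C1, N8, O3, C2 and C9. The step as drawn is `Br[C:1]#[N+:8][O-:3].C/[CH:9]=[CH:2]/c1ccccc1Cl>>C[C@H:9]1[C:1](Br)=[N:8][O:3][C@@H:2]1c1ccccc1Cl`. As drawn, from left to right, this step is a 1,3-dipolar cycloaddition of a nitrile oxide to an alkene. In one reactant, C1 carries bromine and is joined to N8, and N8 is joined to O3; N8 bears a formal positive charge and O3 a formal negative charge. In the other reactant, C9 carries a methyl group, C2 carries a benzene ring with chlorine on the ring carbon next to the point of attachment, and a double bond joins C9 to C2. Two new bonds close the ring, C1-C9 and O3-C2. C9-C2 drops to a single bond, and C1-N8 is drawn triple in the reactant and double in the product. C9 and C2 are stereocentres in the product.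

How high does the saddle point of this step stand above the two separated molecules? And how far does that figure move when the kind of energy or the standard state is changed? The same saddle point underlies every figure that comes next. Unless the sentence names something else, read every energy as electronic energy at ωB97M-V/def2-TZVP on geometries from B3LYP-D3(BJ)/def2-SVP in the gas phase and every barrier as measured from the separated molecules. On this footing the step has a 9.9 kcal/mol barrier in electronic energy above the separated molecules at ωB97M-V/def2-TZVP//B3LYP-D3(BJ)/def2-SVP in the gas phase.

Zero-point energy is the vibrational energy that a molecule retains even in its lowest quantum state. With this term included, the calculation places the step at a 10.4 kcal/mol barrier in electronic energy with zero-point energy above the separated molecules at ωB97M-V/def2-TZVP//B3LYP-D3(BJ)/def2-SVP in the gas phase. Going from electronic energy to electronic energy with zero-point energy at B3LYP-D3(BJ)/def2-SVP in the gas phase moves the barrier, counted from the separated molecules, by 0.5 kcal/mol: the two values count as about the same. The next kind of energy is enthalpy, which gives a 9.8 kcal/mol barrier in enthalpy above the separated molecules at ωB97M-V/def2-TZVP//B3LYP-D3(BJ)/def2-SVP in the gas phase. Going from electronic energy to enthalpy at B3LYP-D3(BJ)/def2-SVP in the gas phase moves the barrier, counted from the separated molecules, by 0.1 kcal/mol: the two values count as about the same.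

Free energy comes next, and its entry is a 22.4 kcal/mol barrier in free energy (harmonic, 1 atm) above the separated molecules at ωB97M-V/def2-TZVP//B3LYP-D3(BJ)/def2-SVP in the gas phase. Going from electronic energy to free energy (harmonic, 1 atm) at B3LYP-D3(BJ)/def2-SVP in the gas phase raises the barrier, counted from the separated molecules, by 12.5 kcal/mol. What does the treatment of the low modes do to this figure? The answer is a 23.0 kcal/mol barrier in free energy (low modes after Grimme, 1 atm) above the separated molecules at ωB97M-V/def2-TZVP//B3LYP-D3(BJ)/def2-SVP in the gas phase. The standard state is the remaining choice. The harmonic treatment then yields a 20.5 kcal/mol barrier in free energy (harmonic, 1 M) above the separated molecules at ωB97M-V/def2-TZVP//B3LYP-D3(BJ)/def2-SVP in the gas phase. The treatment of the low modes yields a 21.1 kcal/mol barrier in free energy (low modes after Grimme, 1 M) above the separated molecules at ωB97M-V/def2-TZVP//B3LYP-D3(BJ)/def2-SVP in the gas phase.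

Where does the step lead? The path ends with a reaction energy of -54.9 kcal/mol in electronic energy between the minima at the two ends of the path at ωB97M-V/def2-TZVP//B3LYP-D3(BJ)/def2-SVP in the gas phase. The geometry method gives a reaction energy of -44.7 kcal/mol in electronic energy between the minima at the two ends of the path at B3LYP-D3(BJ)/def2-SVP in the gas phase.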